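In `Fc1ccccc1[C:9](=[O:6])[SiH3:8]>>Fc1ccccc1[C:9][O:6][SiH3:8]` the bond to make is Si8-O6 and the bond to break is Si8-C9. As drawn, from left to right, this step is a 1,2-shift of silicon from carbon to oxygen in an acylsilane.

Three atoms carry the whole change: C9, O6 and Si8. The reactant is a neutral molecule, and C9 is its carbonyl carbon. As drawn, C9 has three neighbours: O6 through a double bond, Si8 through a single bond, and a carbon of a benzene ring through a single bond. O6 is bonded to C9 alone. Si8 carries three hydrogens in addition to its bond to C9, so the group on the carbonyl carbon is a plain silyl group with no carbon substituents on silicon.

The ring has six carbons. One of them bears C9, and the ring carbon next to it bears a fluorine, which places the fluorine ortho to the acyl group, on a carbon two bonds away from C9. The other four ring carbons each carry a hydrogen.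

Between the two structures, Si8-C9 breaks, Si8-O6 forms, and C9-O6 drops to a single bond. That makes one bond formed, one broken and one changed in order. No atom enters or leaves, and no hydrogen changes its partner, so reactant and product are isomers. The fluorinated ring and the three hydrogens on Si8 appear in the same form on both sides.

New in the product is the link between silicon and oxygen: O6 now bears C9 and Si8, and C9 now bears O6 and the ring carbon, which makes it a carbene carbon with two neighbours.

Both barriers count from the reactant at its lowest located minimum, at B3LYP-D3(BJ)/def2-SVP in the gas phase, with geometries and harmonic frequencies of that level; in this class one molecule passes through the saddle point. Vibrations keep half a quantum each even at absolute zero: the zero-point energy; its change on the way to the saddle point goes into the barrier. 36.6 kcal/mol in electronic energy, 36.1 kcal/mol with zero-point energy: a correction of -0.5 kcal/mol. In the 81 reactions counted for this class the median correction is -0.7 kcal/mol, four in five from -1.1 kcal/mol to -0.4 kcal/mol. Taking 0.7 kcal/mol off the electronic barrier of each of these reactions gave the one with zero-point energy to within 0.4 kcal/mol in at least four cases in five: the margin to keep. Here: 35.9 kcal/mol with the median correction, 36.1 kcal/mol by the calculation: 0.2 kcal/mol apart, inside the margin. This step's electronic barrier is better taken from ωB97M-V/def2-TZVP, which on the same geometries gives 29.6 kcal/mol.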